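Start with the bonds to be made and broken in `O=c1o[cH:7][cH:6][cH:4][cH:9]1.CCS[CH:8]=[CH2:3]>>CCS[C@H:8]1[C@H:7]2OC(=O)[C@H:9]([CH:4]=[CH:6]2)[CH2:3]1`: which labelled atoms have to meet? As drawn, from left to right, this step is a Diels-Alder reaction of a 2-pyrone with an alkene. Two bonds form, C9-C3 and C7-C8. What gives way? Double bonds: C3-C8, C6-C7 and C9-C4 each drop to a single bond, and C4-C6 rises to a double bond. Now look at what sits at those atoms. In the pyrone, a six-membered ring of five carbons and one oxygen, C7 is bonded to the ring oxygen and C9 to the carbonyl carbon; C6 and C4 lie between them, each with one hydrogen. In the alkene, C8 carries an ethylthio group through its sulfur, and C3 is a methylene end. What is new in the product? A six-membered all-carbon ring runs through C7, C6, C4, C9, C3 and C8, and the ester group spans it as a bridge from C7 to C9. In that ring C7 bears the oxygen, its neighbour C8 bears the sulfur, and C3 is a methylene link between C8 and C9. Electronic energies in the gas phase, barriers from the separated molecules; both levels on geometries from B3LYP-D3(BJ)/def2-SVP. From B3LYP-D3(BJ)/def2-SVP to B3LYP-D3(BJ)/def2-TZVP this step's barrier goes from 18.1 kcal/mol to 22.6 kcal/mol: by +4.5 kcal/mol. That move has a median of +4.8 kcal/mol in its class (180 steps computed alike) and runs from +4.0 kcal/mol to +6.1 kcal/mol in eight of ten: this step lies inside that span. For a next step computed alike expect the barrier at B3LYP-D3(BJ)/def2-TZVP within 1.3 kcal/mol of its barrier at B3LYP-D3(BJ)/def2-SVP plus the class's median: of the steps counted, eight of ten or more bear that out. This step's own barriers, 18.1 kcal/mol at B3LYP-D3(BJ)/def2-SVP and 22.6 kcal/mol at B3LYP-D3(BJ)/def2-TZVP, differ by 4.5 kcal/mol; the sum with the median, 22.9 kcal/mol, is 0.3 kcal/mol off, within the allowance. None of the 180 steps counted is this step.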